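Let us read the reactant off the board: `C=[C:5](O)[CH2:6][C@:2](C)(N)[OH:9]`. C2 is a carbon with four different neighbours: a methyl group, an amino group, the hydroxyl oxygen O9, and the methylene C6. C6 in turn is joined to C5, and C5 is the inner carbon of an enol, carrying a hydroxyl group of its own and a double bond to a terminal methylene. The products are `C[C:2](N)=[CH2:6]` and `C=[C:5](O)[OH:9]`. So the hydroxyl group moves across: C2-O9 breaks, C5-O9 forms, C6-C5 breaks, and C2-C6 rises to a double bond. The reacting atoms O9, C2, C6 and C5 form a ring of four atoms at the transition state.

What would one say from the structures alone? The forecaster reasoned that the amino group on C2 would support positive charge there through its lone pair, so that stretching C2-O9 should cost comparatively little. It therefore expected C2-O9 to change before C5-O9. The forecaster thought that C5 would be a reluctant partner for the oxygen, and that the bond from O9 to C5 would form only along with the loss of C6-C5. The forecaster concluded that the path would run in two stages through one saddle point. The forecaster judged that the two sides would be of like stability, and it reasoned that the heavy reorganisation at C5 and C6 would come once the oxygen had already moved off. From that it expected a central transition state. The forecaster argued that a four-membered ring of reacting atoms should give poor overlap, and it expected the barrier to be costly even with the help of the amino group.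

Now we walk the path from the reactant end. Two conventions before we start. For the energies, unless something else is named, an energy here is an electronic energy at B3LYP-D3(BJ)/def2-SVP in the gas phase, and a barrier is counted from the minimum at the reactant end of the path. For the bonds, the bond orders are of Wiberg's kind, in the IAO basis and the charges are IAO charges.

We stop where the oxygen sits between its two carbons, and we look at all three bonds: at 25% of the stretch of the path in which the bonds change the electronic energy at B3LYP-D3(BJ)/def2-SVP in the gas phase is 62.1 kcal/mol above the minimum at the reactant end of the path, with C5-O9 at 1.82 Å (bond order 0.33), C6-C5 at 1.55 Å (0.95), C2-O9 at 1.90 Å (0.51). What matters next is where the top lies. In the calculation, the transition state comes at 36% of the stretch of the path in which the bonds change. On that location, the blind forecast that the transition state would be central holds: judged by how far the bond changes have come, the transition state is central.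

How high is that top? The path's own level yields a barrier in electronic energy above the minimum at the reactant end of the path at B3LYP-D3(BJ)/def2-SVP in the gas phase that comes to 70.3 kcal/mol. A single-point energy on the same geometry gives a barrier in electronic energy above the minimum at the reactant end of the path at ωB97M-V/def2-TZVP//B3LYP-D3(BJ)/def2-SVP in the gas phase that comes to 72.9 kcal/mol. The blind forecast of 45.0 kcal/mol for the barrier in electronic energy above the minimum at the reactant end of the path at B3LYP-D3(BJ)/def2-SVP in the gas phase was 25.3 kcal/mol too low.

Beyond the top, the thing to watch is the carbon-carbon bond between the methylene and the enol carbon. We go straight to the product end of the stretch and look at the same three bonds again: at 100% of the stretch of the path in which the bonds change the electronic energy at B3LYP-D3(BJ)/def2-SVP in the gas phase is 37.9 kcal/mol above the minimum at the reactant end of the path, with C5-O9 at 1.37 Å (bond order 1.01), C6-C5 at 2.49 Å (0.06), C2-O9 at 2.61 Å (0.01). At this level and at this point of the path, the product side lies higher in energy than the forecaster's guess of like stability would suggest.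

That leaves the question of sequence. Do the three bonds change as one, or in turn? For the new bond to oxygen and the carbon-carbon bond, along the path C5-O9 changes before C6-C5. So the forecaster's guess that C5-O9 would form only along with the loss of C6-C5 does not hold. For the old bond to oxygen, along the path C2-O9 changes before C6-C5. With respect to the overall shape, the blind forecast that the path would run in two stages holds: the path runs in two stages through a single transition state, with no minimum between them. And between the two bonds to oxygen themselves, the forecast that C2-O9 would change before C5-O9 along the path has the numbers leaning in its favour: the bond orders at our first stop put C2-O9 ahead, though the lead is not wide enough on every measure for a firm call.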